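`O=[S:3]1(=O)[CH2:2][CH:8]=[CH:10][CH:7]=[C:1](c2c(F)c(F)c(F)c(F)c2F)[CH2:4]1`

C2-S3 and C4-S3 are the two bonds that have to be broken in `O=[S:3]1(=O)[CH2:2][CH:8]=[CH:10][CH:7]=[C:1](c2c(F)c(F)c(F)c(F)c2F)[CH2:4]1>>O=[S:3]=O.Fc1c(F)c(F)c([C:1](/[CH:7]=[CH:10]\[CH:8]=[CH2:2])=[CH2:4])c(F)c1F`, and no two atoms that stand apart on the left are joined on the right. The step drawn here, read from left to right, is a cheletropic loss of sulfur dioxide from a 2,7-dihydrothiepine 1,1-dioxide to a hexa-1,3,5-triene whose middle double bond is cis along the chain. The reactant `O=[S:3]1(=O)[CH2:2][CH:8]=[CH:10][CH:7]=[C:1](c2c(F)c(F)c(F)c(F)c2F)[CH2:4]1` is a seven-membered ring of six carbons and one sulfur, running S3, C2, C8, C10, C7, C1, C4 and back to S3. S3 carries two oxygen atoms, each drawn with a double bond. C2 and C4 are the two ring methylene groups bound to S3; the carbon neighbour of C2 is C8, and that of C4 is C1. C1 is the one ring carbon with a substituent, a pentafluorophenyl group, while C7, C8 and C10 each bear one hydrogen. The ring holds two carbon-carbon double bonds, C8-C10 and C7-C1, linked through C10-C7. Two molecules stand on the right. One is sulfur dioxide, `O=[S:3]=O`, in which S3 is bound to its two oxygen atoms alone. The other is the open chain `Fc1c(F)c(F)c([C:1](/[CH:7]=[CH:10]\[CH:8]=[CH2:2])=[CH2:4])c(F)c1F`, six carbons long, in the order C4, C1, C7, C10, C8, C2, with C2 and C4 as its two methylene ends. C2-C8 rises to a double bond, as do C10-C7 and C1-C4. C8-C10 drops to a single bond, and so does C7-C1. In the chain, C1 bears the pentafluorophenyl group and stands between C4 and C7. Each reaction energy is taken between the separate, relaxed molecules of the two sides; the geometries come from B3LYP-D3(BJ)/def2-SVP and stay the same at both levels; all energies are electronic energies in the gas phase. This step's reaction energy reads 6.2 kcal/mol at B3LYP/def2-SVP and 15.0 kcal/mol at B3LYP-D3(BJ)/def2-SVP; that is a shift of +8.8 kcal/mol. Within the class, over 137 counted steps, the median shift is +8.9 kcal/mol, with eight of ten between +8.4 kcal/mol and +9.9 kcal/mol; this step, one of those counted, lies inside that span. With a further step of this class in hand, the reaction energy at B3LYP-D3(BJ)/def2-SVP is estimated as the one at B3LYP/def2-SVP plus 8.9 kcal/mol, allowing 1.0 kcal/mol (how far the span above reaches from its median); the margin is on the shift between the two levels alone, not on how accurate either level is. For this step the rule yields 6.2 kcal/mol plus 8.9 kcal/mol, that is 15.1 kcal/mol; at B3LYP-D3(BJ)/def2-SVP the calculation gives 15.0 kcal/mol; 0.1 kcal/mol apart, inside the margin. On the same geometries the more reliable ωB97M-V/def2-TZVP gives this step a reaction energy of +22.1 kcal/mol.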